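Bonds to make in `[Cl:2][C:4][Cl:9].O=C(C[C:6]#[CH:5])C(F)(F)F>>O=C(C[C:6]1=[CH:5][C@@:4]1([Cl:2])[Cl:9])C(F)(F)F`: C4-C5 and C4-C6, both new on the product side, both ending at C4. As drawn, from left to right, this step is an addition of a singlet carbene to an alkyne (a cyclopropene forms).

Two molecules stand on the left. One is dichlorocarbene: C4 with Cl2 and Cl9 on it, two bonds at that carbon and no hydrogen. The other is a terminal alkyne with a ketone in its chain. C5 is the alkyne end and carries one hydrogen; C6 is the inner alkyne carbon, joined to a methylene group that leads to the ketone carbonyl, whose carbon bears the trifluoromethyl group. One molecule stands on the right: a cyclopropene with a ketone side chain, its three-membered ring holding two chlorines on one ring carbon. As drawn, no bond is gone. Between C5 and C6 the left side has a triple bond and the right side a double bond. C4 has four bonds on the product side, to C5, C6, Cl2 and Cl9. C5 is a ring carbon bearing a hydrogen, and C6 is a ring carbon bearing the methylene group.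

The two levels differ in how the energy is computed, not in the structures: the geometries are those of B3LYP-D3(BJ)/def2-SVP; reaction energies are differences between the separate, relaxed molecules of the two sides; the comparison is of electronic energies in the gas phase. From M06-2X/def2-TZVP to ωB97M-V/def2-TZVP this step's reaction energy goes from -70.5 kcal/mol to -67.9 kcal/mol; that is a shift of +2.6 kcal/mol. Within the class, over 239 counted steps, the same change of level shifts the reaction energy by +2.7 kcal/mol in the median, by +1.9 kcal/mol to +3.4 kcal/mol in eight of ten; this step is among those counted and lies inside that span. As to a further step of the class, the reaction energy at ωB97M-V/def2-TZVP is estimated as the one at M06-2X/def2-TZVP plus 2.7 kcal/mol, give or take 0.8 kcal/mol, as far as that span reaches from the median; the margin tells how well the one level can stand in for the other in this class, not how accurate either is. For this step the rule yields -70.5 kcal/mol plus 2.7 kcal/mol, that is -67.8 kcal/mol, where ωB97M-V/def2-TZVP gives -67.9 kcal/mol; the difference, 0.1 kcal/mol, is inside the margin.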